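Notes to self on the cycloaddition `FC(F)(F)[C:7]#[N+:5][O-:2].C/[CH:4]=[CH:1]\Cl>>C[C@@H:4]1[C:7](C(F)(F)F)=[N:5][O:2][C@@H:1]1Cl`. Start with what the drawings show. The first reactant, `FC(F)(F)[C:7]#[N+:5][O-:2]`, is a chain of three reacting atoms: C7, N5 and O2. C7 carries the trifluoromethyl group and is drawn with a triple bond to N5. N5 has the formal positive charge, and O2 at the end of the chain has the formal negative charge. The second reactant, `C/[CH:4]=[CH:1]\Cl`, is an alkene. Its C4 carries a methyl group and its C1 carries a chlorine, with the two groups on the same side of the double bond.

In the product `C[C@@H:4]1[C:7](C(F)(F)F)=[N:5][O:2][C@@H:1]1Cl` a five-membered ring has closed. C7-C4 forms and O2-C1 forms, so the carbon with the trifluoromethyl group ends up joined to the carbon with the methyl group, and the oxygen ends up on the carbon that holds the chlorine. C7-N5 drops to a double bond, and C4-C1 drops to a single bond. At the transition state the reacting atoms make a ring of five atoms: C7, N5, O2, C1 and C4.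

Questions to carry along the path. Where in the stretch of bond changes does the transition state lie? Do the two new bonds change together or one after the other? How high is the barrier?

Two conventions before any numbers. On energies: what follows is electronic energy at B3LYP-D3(BJ)/def2-SVP in the gas phase wherever nothing else is named, with each barrier counted from the complex of the two partners. On bonding: the bond orders are of Wiberg's kind, in the IAO basis.

Begin at the reactant end and look at the two gaps that must close, carbon to carbon and oxygen to carbon. 2% into the stretch of the path in which the bonds change, the electronic energy at B3LYP-D3(BJ)/def2-SVP in the gas phase stands at 9.5 kcal/mol above the complex of the two partners; C7-C4 is 2.52 Å long (bond order 0.06), O2-C1 is 2.73 Å long (0.04).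

Next thing to locate is the top of the profile. According to the calculation, the transition state comes at 27% of the stretch of the path in which the bonds change. The climb to it comes out as a 14.8 kcal/mol barrier in electronic energy above the complex of the two partners at B3LYP-D3(BJ)/def2-SVP in the gas phase. With the energy redone on the same geometries, the result is a 17.9 kcal/mol barrier in electronic energy above the complex of the two partners at ωB97M-V/def2-TZVP//B3LYP-D3(BJ)/def2-SVP in the gas phase.

Now move past the top, toward the middle of the stretch, and look at the same two contacts again, reading both the lengths and the bond orders against the values noted at the reactant end. 48% into the stretch of the path in which the bonds change, the electronic energy at B3LYP-D3(BJ)/def2-SVP in the gas phase stands at 7.7 kcal/mol above the complex of the two partners; C7-C4 is 1.89 Å long (bond order 0.66), O2-C1 is 2.28 Å long (0.40).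

That leaves the question of sequence for the two ring-closing bonds. One way to pin it down is to ask where each bond passes the midpoint of its own change. For the carbon-carbon contact, C7-C4 reaches half of its change at 38% of the stretch of the path in which the bonds change. For the oxygen-carbon contact, O2-C1 reaches half of its change at 57% of that stretch. As for the number of stages, along the path the bonds change in one stage. And as the computed verdict on sequence, along the path O2-C1 lags behind C7-C4.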